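`N[c:1]1[n:3][c:6](C(=O)O)o[cH:4]1`

Let us put the bonds on the board. C6-C4 forms, and that is the one new bond of this step. Around it, C1-C4 drops to a single bond, C1-N3 rises to a double bond, and C6-N3 drops to a single bond. We start from `N[c:1]1[n:3][c:6](C(=O)O)o[cH:4]1`, a five-membered ring made of C1, N3, C6, an oxygen and C4. C1 bears the amino group, C6 bears the carboxylic acid group, and C4 bears a hydrogen. C6 and C4 both hold the ring oxygen, so joining them closes a three-membered ring of two carbons and that oxygen. The other four ring atoms, C1, N3, C6 and C4, then make a four-membered ring that shares the new bond. The bicyclic product is `N[C:1]1=[N:3][C:6]2(C(=O)O)O[CH:4]21`.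

What do we want to know? How high is the saddle point above the starting ring, and where does the bicycle lie in energy? And how much does the answer depend on the level we name with it? Before any energy goes on the board we fix our convention: unless something else is named, an energy here is an electronic energy at B3LYP-D3(BJ)/def2-SVP in the gas phase, and a barrier is counted from the minimum at the reactant end of the path.

With the geometries optimised there, the calculation finds an 88.7 kcal/mol barrier in electronic energy above the minimum at the reactant end of the path at B3LYP-D3(BJ)/def2-SVP in the gas phase. For the product side we write down a 62.3 kcal/mol reaction energy in electronic energy between the minima at the two ends of the path at B3LYP-D3(BJ)/def2-SVP in the gas phase.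

Now we keep these structures and take single points on them. We begin with the level whose name differs only by the missing dispersion term, and it gives an 88.9 kcal/mol barrier in electronic energy above the minimum at the reactant end of the path at B3LYP/def2-SVP//B3LYP-D3(BJ)/def2-SVP in the gas phase. Set against our starting value, going from B3LYP-D3(BJ)/def2-SVP to B3LYP/def2-SVP//B3LYP-D3(BJ)/def2-SVP, in electronic energy in the gas phase, moves the barrier, counted from the minimum at the reactant end of the path, by 0.1 kcal/mol, which counts as about the same. Its entry for the product is a 62.2 kcal/mol reaction energy in electronic energy between the minima at the two ends of the path at B3LYP/def2-SVP//B3LYP-D3(BJ)/def2-SVP in the gas phase.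

Then we turn to the remaining level, which comes out with an 86.6 kcal/mol barrier in electronic energy above the minimum at the reactant end of the path at M06-2X/def2-TZVP//B3LYP-D3(BJ)/def2-SVP in the gas phase. For the bicycle we note a 57.2 kcal/mol reaction energy in electronic energy between the minima at the two ends of the path at M06-2X/def2-TZVP//B3LYP-D3(BJ)/def2-SVP in the gas phase. As for the barrier, going from B3LYP-D3(BJ)/def2-SVP to M06-2X/def2-TZVP//B3LYP-D3(BJ)/def2-SVP, in electronic energy in the gas phase, lowers the barrier, counted from the minimum at the reactant end of the path, by 2.1 kcal/mol.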